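Exam question: trace the step `Cl[C:3]#[N+:4][N-:6]c1ccccc1.C1CC1[C:5]#[CH:7]>>Cl[c:3]1[n:4][n:6](-c2ccccc2)[c:5](C2CC2)[cH:7]1` along its path, from the reactant end to the product end, and state where its transition state lies and how its new bonds form.

In `Cl[C:3]#[N+:4][N-:6]c1ccccc1` C3 carries the chlorine and is triply bonded to N4, which bears the positive charge, while N6 bears the negative charge and the phenyl group. In `C1CC1[C:5]#[CH:7]` C5 carries the cyclopropyl group, C7 carries the hydrogen of the alkyne, and a triple bond joins the two carbons. The product `Cl[c:3]1[n:4][n:6](-c2ccccc2)[c:5](C2CC2)[cH:7]1` has a five-membered ring. In that ring the chlorine stands on C3, the phenyl group on N6 and the cyclopropyl group on C5, and C7 keeps its hydrogen.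

The step drawn here, read from left to right, is a 1,3-dipolar cycloaddition of a nitrile imine to an alkyne.

Two bonds form, C3-C7 and N6-C5. Thus the carbon with the cyclopropyl group ends up bonded to the nitrogen with the phenyl group, and the carbon with the hydrogen ends up bonded to the carbon with the chlorine. C3-N4 and C7-C5, each drawn triple in its reactant, stand as ring bonds in the product.

Two conventions apply to the numbers in this answer. Unless something else is named, barriers are counted from the complex of the two partners and given in electronic energy, in the gas phase, at B3LYP-D3(BJ)/def2-SVP. Further, by bond order is meant the Wiberg bond order in the IAO basis, by charge the IAO charge.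

Where does the transition state lie? The transition state comes at 15% of the stretch of the path in which the bonds change. The atoms to look at there are C3 and C7 on one side, N6 and C5 on the other. Once 15% of the stretch of the path in which the bonds change lies behind, the electronic energy at B3LYP-D3(BJ)/def2-SVP in the gas phase has come to 6.5 kcal/mol above the complex of the two partners; C3-C7 measures 2.34 Å (bond order 0.20), N6-C5 measures 2.65 Å (0.11).

How high is the barrier? The optimised path has a barrier that comes to 6.5 kcal/mol in electronic energy above the complex of the two partners at B3LYP-D3(BJ)/def2-SVP in the gas phase. Beside it stands a barrier that comes to 9.6 kcal/mol in electronic energy above the complex of the two partners at ωB97M-V/def2-TZVP//B3LYP-D3(BJ)/def2-SVP in the gas phase.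

How far have the forming bonds come, on average, at the transition state? At the transition state the two forming bonds stand, on average, at 12% of their change in bond order; under 40% counts as early and over 60% as late, so it is early; the per cent of the stretch measures something else, the place on the way.

Do the two new bonds change together, or one after the other? Along the path C3-C7 changes before N6-C5. In figures, C3-C7 reaches half of its change at 40% of the stretch of the path in which the bonds change, and N6-C5 reaches half of its change at 61% of that stretch. The path has a single stage.

Then the same two bonds, C3-C7 and N6-C5, come up again, now in the ring of the pyrazole skeleton as it closes. Once 98% of the stretch of the path in which the bonds change lies behind, the electronic energy at B3LYP-D3(BJ)/def2-SVP in the gas phase has come to 83.5 kcal/mol below the complex of the two partners; C3-C7 measures 1.45 Å (bond order 1.23), N6-C5 measures 1.47 Å (1.13).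

At 98% of that stretch the path is not yet at its end: the energy there lies 22.5 kcal/mol above the minimum at the product end of the path. In the calculation the step has a -106.0 kcal/mol reaction energy in electronic energy between the minima at the two ends of the path at B3LYP-D3(BJ)/def2-SVP in the gas phase.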